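Notes for later, starting from the structures: `CCC(=O)[C:8](/[CH:5]=[N:2]/C)=[CH:6]/[O:4][C:9](C)=O>>CCC(=O)/[C:8](=[CH:5]/[N:2](C)[C:9](C)=O)[CH:6]=[O:4]`. As drawn, from left to right, this step is a 1,5-shift of an acyl group from oxygen to nitrogen. On the left side, C8 carries a propanoyl group and is bonded to both C5 and C6, with its double bond going to C6. C6 bears one hydrogen and O4. O4 is the ester oxygen of an acetyl group, whose carbonyl carbon is C9, and C9 carries a methyl group and a carbonyl oxygen. C5 bears one hydrogen and has a double bond to N2, an imine nitrogen with a methyl group on it. The N2-C9 bond forms and the O4-C9 bond breaks: C9 passes from O4 to N2, taking its methyl group and carbonyl oxygen along. C6-O4 rises to a double bond. C8-C6 drops to a single bond. C5-C8 rises to a double bond. N2-C5 drops to a single bond. On the right side, C6 is an aldehyde carbon, and N2 is an amide nitrogen bearing C5, C9 and its methyl group.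

Each barrier stands above the reactant at its lowest located minimum; the geometries are those optimised in the gas phase, and a solvent model enters by single-point energies on them; the level is B3LYP-D3(BJ)/def2-SVP throughout, and the kind of energy is electronic. This step has a barrier of 8.8 kcal/mol in the gas phase and one of 7.6 kcal/mol in a conductor-like polarizable continuum model of toluene, and the shift is -1.2 kcal/mol. Looking at all 155 counted steps of this class, the shifts centre on a median of -0.9 kcal/mol, with eight of ten inside -1.5 kcal/mol to -0.2 kcal/mol; this step is one of the counted; it lies within that span. For a further step that belongs to this class, to get the barrier in the conductor-like model of toluene, take 0.9 kcal/mol off the one in the gas phase; the margin that goes with the estimate is 0.7 kcal/mol, the span's greatest distance from the median; no error of a continuum model is in that margin, only the spread of the shift; with 0.7 kcal/mol of margin on 0.9 kcal/mol, eight cases of ten share the sign of the shift, while its size runs from -1.5 kcal/mol to -0.2 kcal/mol. This step's barrier by the rule is 8.8 kcal/mol less 0.9 kcal/mol, which is 7.9 kcal/mol, and the calculation in the conductor-like model of toluene has 7.6 kcal/mol; the two lie 0.3 kcal/mol apart, inside the margin; had nothing been taken off, 1.2 kcal/mol would lie between the two.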